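Consider the step `COC(=O)[c:2]1c(=O)o[cH:9][cH:1][cH:5]1.C[CH:8]=[CH2:6]>>COC(=O)[C@@:2]12C(=O)O[C@@H:9]([CH:1]=[CH:5]1)[C@H:8](C)[CH2:6]2`. As drawn, C2 of the six-membered ring carries the ester group and is bonded to the ring carbonyl carbon, whereas C9 is bonded to the ring oxygen. In `[CH2:6]=[CH:8]C`, C8 carries the methyl group and C6 is the methylene end. The step drawn here, read from left to right, is a Diels-Alder reaction of a 2-pyrone with an alkene. Two bonds form, C2-C6 and C9-C8. In the drawn product C5-C1 rises to a double bond and C2-C5, C1-C9 and C6-C8 drop to single bonds.

From these structures the forecaster reasoned that the ring would act as the electron acceptor and that propene would be the partner giving electrons. The forecaster mistook C2 for the most electron-deficient carbon of the diene because of the ester group and the ring carbonyl, which in fact make C5 and C9 the electron-deficient carbons. It reasoned that C6 would be the less encumbered end of the alkene and that the methyl group on C8 would come into contact with the ring. The forecaster concluded that C2-C6 should change first and that C9-C8 should trail it. A single stage was expected all the same, with one transition state and no intermediate. The forecaster argued that the poor orbital gap with propene should raise the cost of the step and that the acceptor substitution should lower it somewhat. The forecaster judged that the bond formation required would put the transition state in a central place on the path.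

Energies are given in electronic energy at B3LYP-D3(BJ)/def2-SVP in the gas phase and a barrier is counted from the complex of the two partners, unless something else is named. The bond orders are of Wiberg's kind, in the IAO basis.

Where does the transition state lie on this path? The transition state is reached at 46% of the stretch of the path in which the bonds change. For C2-C6 and C9-C8, the point at 46% of the stretch of the path in which the bonds change has an electronic energy at B3LYP-D3(BJ)/def2-SVP in the gas phase of 22.4 kcal/mol above the complex of the two partners, with 2.27 Å for C2-C6 (bond order 0.35), 2.14 Å for C9-C8 (0.41). The blind forecast that the transition state would be central does not hold: at the transition state the two forming bonds stand, on average, at 39% of their change in bond order; under 40% counts as early and over 60% as late, so it is early; the per cent of the stretch measures something else, the place on the way.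

How high is the barrier? The calculation arrives at a 24.8 kcal/mol barrier at ωB97M-V/def2-TZVP//B3LYP-D3(BJ)/def2-SVP in the gas phase, in electronic energy, above the complex of the two partners. The path's own barrier is a 22.4 kcal/mol barrier at B3LYP-D3(BJ)/def2-SVP in the gas phase, in electronic energy, above the complex of the two partners. The blind forecast of 24.0 kcal/mol for the barrier in electronic energy above the complex of the two partners at B3LYP-D3(BJ)/def2-SVP in the gas phase turned out 1.6 kcal/mol too high, which counts as a hit.

Do C2-C6 and C9-C8 change one after the other? C2-C6 has made half of its change by 56% of the stretch of the path in which the bonds change, and C9-C8 has made half of its change by 51% of that stretch. The blind forecast that C2-C6 would change before C9-C8 along the path is one that the numbers lean against: they put C9-C8 ahead, though not by enough on every measure for a firm call. For the shape of the path, the forecast that the path would run in one stage holds: along the path the bonds change in one stage.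

Then, for the same two bonds C2-C6 and C9-C8, the point at 96% of the stretch of the path in which the bonds change has an electronic energy at B3LYP-D3(BJ)/def2-SVP in the gas phase of 9.3 kcal/mol below the complex of the two partners, with 1.78 Å for C2-C6 (bond order 0.85), 1.61 Å for C9-C8 (0.93). The point at 96% of that stretch is not the path's end: its energy stands 10.6 kcal/mol above the minimum at the product end of the path. The step has a reaction energy of -19.9 kcal/mol at B3LYP-D3(BJ)/def2-SVP in the gas phase, in electronic energy, between the minima at the two ends of the path. With the geometries unchanged, a better level, ωB97M-V/def2-TZVP, gives this step a reaction energy of -27.1 kcal/mol.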